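Which bonds have to be made and broken, and between which labelled atoms, in `c1coc([C:3](/[CH:9]=[CH:8]\[CH:4]=[CH2:7])=[C:2]=[O:5])n1>>c1coc([C:3]2=[CH:9][CH:8]=[CH:4][CH2:7][C:2]2=[O:5])n1`?

The step drawn here, read from left to right, is a six-electron ring closure of a dienylketene to a cyclohexa-2,4-dienone.

One bond forms: C2-C7, between the central ketene carbon C2 and the terminal methylene carbon C7. Every atom keeps its other neighbours, and no link between two atoms breaks.

Which bonds change order along the chain? C3-C9 rises to a double bond, and C8-C4 rises to a double bond. C2-C3 drops to a single bond, C9-C8 drops to a single bond, and C4-C7 drops to a single bond.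

What does the open molecule hold at the reacting atoms? In `[CH2:7]=[CH:4]/[CH:8]=[CH:9]\[C:3](=[C:2]=[O:5])c1ncco1`, O5, C2 and C3 make up the ketene unit, with C2 double-bonded to both of its neighbours. Neither C2 nor C3 bears a hydrogen. C9, C8 and C4 carry one hydrogen each, and C7 ends the chain with two. The double bond between C9 and C8 holds C3 and C4 on the same side.

What else sits on the chain? C3 bears an oxazole ring, joined through the ring carbon that lies between its oxygen and its nitrogen. That ring has no bond among those that change.

What is new in `[O:5]=[C:2]1[CH2:7][CH:4]=[CH:8][CH:9]=[C:3]1c1ncco1`? A six-membered ring of carbon atoms, closed by C2-C7. C2 now bears O5 as a ring carbonyl, C7 is a ring methylene, and the oxazole ring stands on C3, beside the carbonyl carbon.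

The geometries come from B3LYP-D3(BJ)/def2-SVP; the barriers, electronic energies in the gas phase, count from the reactant at its lowest located minimum.

-0.5 kcal/mol: by so much this step's barrier moves from M06-2X/def2-TZVP, 12.0 kcal/mol, to ωB97M-V/def2-TZVP, 11.5 kcal/mol. Its class, 66 steps computed alike, has a median of -0.7 kcal/mol for that change, with eight of ten from -1.1 kcal/mol to -0.5 kcal/mol: this step lies at the upper edge of that span. Add the class's median to a barrier at M06-2X/def2-TZVP: in eight of ten or more of these steps the sum lay within 0.4 kcal/mol of the barrier at ωB97M-V/def2-TZVP; on a next step of the class allow for as much. For this step the sum is 11.3 kcal/mol and the barrier at ωB97M-V/def2-TZVP 11.5 kcal/mol: 0.2 kcal/mol apart, within the allowance; with nothing added the two barriers lie 0.5 kcal/mol apart; this step is one of the 66 steps counted.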